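`[H]/N=C/[N+:1](C)([O-:5])[CH:2]=C`

Four groups sit on the reacting nitrogen N1 in `[H]/N=C/[N+:1](C)([O-:5])[CH:2]=C>>[H]/N=C/[N:1](C)[O:5][CH:2]=C`: a methyl group, an iminomethyl group, the oxygen O5, and a vinyl group attached through C2. The bonds that change in this step: a carbon-oxygen bond forms and a carbon-nitrogen bond breaks; the members of its class, steps that start from one molecule, drawn from a public data set and recomputed here, share this pattern. Membership goes by the changing bonds and by which of them share an atom, not by what else the molecule bears; the largest member has 10 non-hydrogen atoms. The reactant is an amine oxide: as drawn, N1 carries a formal positive charge, and O5 carries a formal negative charge and has N1 as its sole neighbour. C2 is the inner carbon of the vinyl group, doubly bonded to a terminal methylene carbon and bearing one hydrogen, with N1 as its third neighbour. The iminomethyl group joins N1 through its carbon, which is doubly bonded to a nitrogen bearing hydrogen. The reacting atoms are N1, C2 and O5, and in the reactant N1 is bonded to each of the other two. C2-O5 forms, between two atoms that share no bond in the reactant, and N1-C2 breaks. What is new in the product `[H]/N=C/[N:1](C)[O:5][CH:2]=C` is the carbon-oxygen bond: O5 now bears both N1 and C2, C2 bears O5 in place of N1, and N1 and O5 have no formal charge. Both barriers count from the minimum at the reactant end of the path, at B3LYP-D3(BJ)/def2-SVP in the gas phase, with geometries and harmonic frequencies of that level; in this class one molecule passes through the saddle point. Zero-point energy is what a molecule's vibrations keep at absolute zero; a barrier takes in its change from starting point to saddle point. This step's barrier goes from 29.4 kcal/mol in electronic energy to 27.8 kcal/mol with zero-point energy: by -1.6 kcal/mol. Among 137 steps of this class the correction runs from -2.7 kcal/mol to -0.9 kcal/mol in four cases of five, with -2.1 kcal/mol as its median; the step told here lies inside that range. An estimate for a further step of the class: its electronic barrier with 2.1 kcal/mol taken off, give or take 1.2 kcal/mol; at least four counted steps in five bear that out. Applied here the rule yields 27.3 kcal/mol, the calculation 27.8 kcal/mol; that leaves 0.5 kcal/mol, which is inside the margin.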